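`c1cncc([N+:7]#[C-:5])c1.CO[c:1]1[n:4][n:9][c:11](OC)[n:10][n:2]1`

Two new bonds have to be made here, C5-C1 and C5-C11, and both of them go to the isocyanide carbon C5: `c1cncc([N+:7]#[C-:5])c1.CO[c:1]1[n:4][n:9][c:11](OC)[n:10][n:2]1>>CO[C@@:1]12/[C:5](=[N:7]\c3cccnc3)[C@@:11](OC)([N:9]=[N:4]1)[N:10]=[N:2]2`. Look at what that does to the six-membered ring. C1 and C11 each carry a methoxy group, and C5 ends up joined to both of them, as a bridge across the ring. Every ring bond of the tetrazine survives as a connection between its two atoms. In the drawn product N2-N10 and N9-N4 rise to a double bond, while C1-N2, C1-N4, N10-C11 and C11-N9 drop to a single bond. N7 stays on C5, and C5-N7 is drawn as a double bond on the product side. As drawn, from left to right, this step is a [4+1] cycloaddition of an isocyanide to a 1,2,4,5-tetrazine.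

You can read all of that off the two ends. What can't you read off them? How high is the saddle point between those ends, where do you start counting, and how much does the number depend on the method?

To talk about energies, you need a convention. The level is ωB97M-V/def2-TZVP//B3LYP-D3(BJ)/def2-SVP in the gas phase, the energies are given in electronic energy and a barrier is counted from the separated molecules, unless something else is named. How high, then? The calculation gives a 21.8 kcal/mol barrier above the separated molecules, in electronic energy at ωB97M-V/def2-TZVP//B3LYP-D3(BJ)/def2-SVP in the gas phase.

Is that the barrier? It is one of them. The two molecules also have a complex at the reactant end of the path, and that minimum is a second starting point. You then get a 28.5 kcal/mol barrier above the complex of the two partners, in electronic energy at ωB97M-V/def2-TZVP//B3LYP-D3(BJ)/def2-SVP in the gas phase. How far apart do the two zeros lie? Counted from the complex of the two partners the barrier in electronic energy at B3LYP-D3(BJ)/def2-SVP in the gas phase is 9.5 kcal/mol higher than counted from the separated molecules. One caution: in a basis of this size each partner borrows the other's basis functions once the two are close, which lowers the complex and the transition state by a few kcal/mol against the separated molecules (basis-set superposition).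

Now hold the geometries still and change the method alone. What becomes of the number? On the geometries optimised at B3LYP-D3(BJ)/def2-SVP, the saddle point's and those of the minima on both sides, the barrier in electronic energy above the separated molecules in the gas phase comes to 17.8 kcal/mol at B3LYP-D3(BJ)/def2-SVP, 16.8 kcal/mol at B3LYP-D3(BJ)/6-31G(d), 18.7 kcal/mol at M06-2X/6-31G(d), 19.4 kcal/mol at ωB97X-D/def2-SVP and 21.8 kcal/mol at ωB97M-V/def2-TZVP. Take the level of the geometries as your reference and walk through the others one at a time. Going from B3LYP-D3(BJ)/def2-SVP to B3LYP-D3(BJ)/6-31G(d)//B3LYP-D3(BJ)/def2-SVP, in electronic energy in the gas phase, moves the barrier, counted from the separated molecules, by 1.0 kcal/mol: the two values count as about the same. Next, going from B3LYP-D3(BJ)/def2-SVP to M06-2X/6-31G(d)//B3LYP-D3(BJ)/def2-SVP, in electronic energy in the gas phase, moves the barrier, counted from the separated molecules, by 0.9 kcal/mol: the two values count as about the same. One more comparison: going from B3LYP-D3(BJ)/def2-SVP to ωB97X-D/def2-SVP//B3LYP-D3(BJ)/def2-SVP, in electronic energy in the gas phase, raises the barrier, counted from the separated molecules, by 1.6 kcal/mol.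

Where does the step lead? The path ends on a reaction energy that comes to 8.8 kcal/mol between the minima at the two ends of the path, in electronic energy at ωB97M-V/def2-TZVP//B3LYP-D3(BJ)/def2-SVP in the gas phase. The calculation also finds a reaction energy that comes to 12.7 kcal/mol between the minima at the two ends of the path, in electronic energy at B3LYP-D3(BJ)/def2-SVP in the gas phase.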